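What the forecaster could see was the drawn step, the bonds that change, the level, the medium and the question put to it; what it could not see was any number of the calculation, neither an energy nor a distance. The step as drawn is `CC[N+:2](=[CH2:9])[O-:4].O=C/[CH:7]=[CH:8]/C(F)(F)F>>CC[N:2]1[CH2:9][C@H:7](C=O)[C@@H:8](C(F)(F)F)[O:4]1`. The step drawn here, read from left to right, is a 1,3-dipolar cycloaddition of a nitrone to an alkene. Partner A is `[CH2:9]=[N+:2]([O-:4])CC`, which bears N2, O4 and C9, and partner B is `O=C/[CH:7]=[CH:8]/C(F)(F)F`, which bears C7 and C8.

In the drawing, N2 stands between C9 and O4 and carries an ethyl group, while C9 is a methylene end with a double bond to N2 and O4 bears the formal negative charge. On the other side, C7 carries the formyl group and C8 the trifluoromethyl group, and a double bond joins the two. The bonds C9-C7 and O4-C8 form, and a ring of five atoms closes through N2, C9, C7, C8 and O4. C7-C8 drops to a single bond in the product, and so does C9-N2.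

From these structures three questions stood open: how high the barrier is, how long the two forming bonds are at the saddle point, and where that saddle point lies between the two ends of the path. The forecaster reasoned that both partners were activated and that C9 was open to attack, so that the barrier should be low. C9 was expected to be small and was mistaken for the nucleophilic end, which in a nitrone is the oxygen, and C7 was mistaken for the more electrophilic site, which in this enal is the β carbon C8; on those premises C9-C7 should be the shorter forming bond. The forecaster thought that O4-C8 would stay longer because the oxygen, which it wrongly took for the less nucleophilic end, had to reach the carbon with the trifluoromethyl group. The forecaster judged that the ring would be only partly developed at the saddle point, and it expected a central transition state.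

The calculation locates a saddle point with a single imaginary frequency of 379i cm-1. The optimised structure has a C9-C7 distance of 2.23 Å at the transition state, and the forecast of 2.12 Å for C9-C7 came out 0.11 Å too short, which counts as a hit. At the oxygen end stands an O4-C8 distance of 1.89 Å; the forecast of 2.32 Å for O4-C8 came out 0.43 Å too long. Turning to the motion across the saddle point, of the stretching of the two forming bonds in the imaginary mode, C9-C7 makes up 54%. The finished ring has a C9-C7 distance of 1.56 Å at the product end of the path and an O4-C8 distance of 1.43 Å.

Charges are IAO charges and bond orders are Wiberg bond orders in the IAO basis, at B3LYP-D3(BJ)/def2-SVP. With that convention, the next question is how far the bonding has moved at the saddle point. The two new contacts carry C9-C7 with a bond order of 0.35 at the transition state and O4-C8 with a bond order of 0.48. Within the partners the saddle point has C9-N2 with a bond order of 1.42, C7-C8 with a bond order of 1.35 and N2-O4 with a bond order of 1.17. Along the path, C9-C7 has made 34% of its change in bond order, and O4-C8 has made 46% of its change in bond order. On average the two forming bonds stand at 40% of their change in bond order, with a synchronicity of 0.84 at the transition state. Along the path the bonds change in one stage. On the position of the saddle point, the blind forecast that the transition state would be central holds: the saddle point is central.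

The energies of the step remain to be set out. For these, the setting, unless another is named: electronic energy with zero-point energy, ωB97M-V/def2-TZVP//B3LYP-D3(BJ)/def2-SVP, the gas phase, with a barrier measured from the complex of the two partners. For the frontier orbitals of the separate partners, the gap from the HOMO of partner B to the LUMO of partner A at B3LYP-D3(BJ)/def2-SVP, 7.0 eV, is larger than the gap from the HOMO of partner A to the LUMO of partner B at B3LYP-D3(BJ)/def2-SVP, 3.3 eV. Across the forming ring, partner A has given up 0.15 e of charge at the transition state, and partner B has taken up 0.15 e of charge at the transition state. Bending each partner into its saddle-point shape has a price, and the electronic distortion energy of partner A at B3LYP-D3(BJ)/def2-SVP in the gas phase, 13.3 kcal/mol, and that of partner B, 13.0 kcal/mol, are about the same. Set against this price stands an electronic interaction energy of -29.5 kcal/mol between the two distorted partners at the transition state at B3LYP-D3(BJ)/def2-SVP in the gas phase. From the complex to the ring, the step ends with a reaction energy that comes to -25.8 kcal/mol between the minima at the two ends of the path, in electronic energy with zero-point energy at ωB97M-V/def2-TZVP//B3LYP-D3(BJ)/def2-SVP in the gas phase.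

The last question is the height of the climb from the complex. Level after level on the same structures (the saddle point and the minima on both sides, from B3LYP-D3(BJ)/def2-SVP), the barrier in electronic energy with zero-point energy above the complex of the two partners in the gas phase reads 7.8 kcal/mol at B3LYP-D3(BJ)/def2-SVP, 10.0 kcal/mol at B3LYP-D3(BJ)/def2-TZVP, 6.5 kcal/mol at PBE0-D3(BJ)/def2-TZVP, 7.9 kcal/mol at ωB97X-D/def2-SVP and 8.9 kcal/mol at ωB97M-V/def2-TZVP. The blind forecast of 14.0 kcal/mol for the barrier in electronic energy with zero-point energy above the complex of the two partners at ωB97M-V/def2-TZVP//B3LYP-D3(BJ)/def2-SVP in the gas phase came out 5.1 kcal/mol too high.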